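In `C1CC12[CH:8]=[CH:7][CH:6]=[CH:9]2.Clc1ccccc1[CH:1]=[O:3]>>Clc1ccccc1[C@H:1]1[C@@H:8]2C3(CC3)[C@@H:9]([CH:6]=[CH:7]2)[O:3]1`, two bonds have to form, C8-C1 and C9-O3. C8-C7 drops to a single bond, C6-C9 drops to a single bond and C1-O3 drops to a single bond, while C7-C6 rises to a double bond. C8 and C9 are the ends of the diene, and both are bonded to the spiro carbon that also belongs to the three-membered ring. C1 and O3 are the carbon and oxygen of the aldehyde group, which sits on a chlorine-bearing benzene ring. The step drawn here, read from left to right, is a hetero-Diels-Alder reaction of a diene with a heterodienophile.

The five-membered ring of the diene persists in the product, now with a single carbon-carbon double bond, and the three-membered ring is carried through as drawn. At the saddle point, the reacting atoms form a ring of six atoms, and the arrangement is endo. This saddle point and the minima on both sides were optimised at B3LYP-D3(BJ)/def2-SVP in the gas phase; every other level is a single point on those structures.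

How high is the barrier at the level of the optimisation? What do the other levels give for it and for the reaction energy, and how far does each barrier lie from the first value? Unless something else is named, barriers are counted from the separated molecules and given in electronic energy, in the gas phase, at B3LYP-D3(BJ)/def2-SVP. The step has a barrier that comes to 16.5 kcal/mol in electronic energy above the separated molecules at B3LYP-D3(BJ)/def2-SVP in the gas phase. Its two ends are related by a reaction energy that comes to -5.0 kcal/mol in electronic energy between the separate, relaxed molecules of the two sides at B3LYP-D3(BJ)/def2-SVP in the gas phase.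

The first single point keeps the basis set of the optimisation. Here the calculation has a barrier that comes to 26.3 kcal/mol in electronic energy above the separated molecules at B3LYP/def2-SVP//B3LYP-D3(BJ)/def2-SVP in the gas phase. The overall step comes with a reaction energy that comes to 4.3 kcal/mol in electronic energy between the separate, relaxed molecules of the two sides at B3LYP/def2-SVP//B3LYP-D3(BJ)/def2-SVP in the gas phase. Set against B3LYP-D3(BJ)/def2-SVP, B3LYP/def2-SVP//B3LYP-D3(BJ)/def2-SVP raises the barrier, counted from the separated molecules, by 9.8 kcal/mol; both barriers are in electronic energy in the gas phase.

The next single point changes only the basis set. The step now has a barrier that comes to 20.8 kcal/mol in electronic energy above the separated molecules at B3LYP-D3(BJ)/def2-TZVP//B3LYP-D3(BJ)/def2-SVP in the gas phase. For its two ends, the calculation yields a reaction energy that comes to 1.4 kcal/mol in electronic energy between the separate, relaxed molecules of the two sides at B3LYP-D3(BJ)/def2-TZVP//B3LYP-D3(BJ)/def2-SVP in the gas phase. Set against B3LYP-D3(BJ)/def2-SVP, B3LYP-D3(BJ)/def2-TZVP//B3LYP-D3(BJ)/def2-SVP raises the barrier, counted from the separated molecules, by 4.3 kcal/mol; both barriers are in electronic energy in the gas phase.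

Two other functionals are then applied with that same basis set. One of them gives a barrier that comes to 20.9 kcal/mol in electronic energy above the separated molecules at M06-2X/def2-TZVP//B3LYP-D3(BJ)/def2-SVP in the gas phase. Its value for the overall step is a reaction energy that comes to -6.0 kcal/mol in electronic energy between the separate, relaxed molecules of the two sides at M06-2X/def2-TZVP//B3LYP-D3(BJ)/def2-SVP in the gas phase. Set against B3LYP-D3(BJ)/def2-SVP, M06-2X/def2-TZVP//B3LYP-D3(BJ)/def2-SVP raises the barrier, counted from the separated molecules, by 4.4 kcal/mol; both barriers are in electronic energy in the gas phase.

The other functional gives a barrier that comes to 16.1 kcal/mol in electronic energy above the separated molecules at PBE0-D3(BJ)/def2-TZVP//B3LYP-D3(BJ)/def2-SVP in the gas phase. The overall step here carries a reaction energy that comes to -8.9 kcal/mol in electronic energy between the separate, relaxed molecules of the two sides at PBE0-D3(BJ)/def2-TZVP//B3LYP-D3(BJ)/def2-SVP in the gas phase. Set against B3LYP-D3(BJ)/def2-SVP, PBE0-D3(BJ)/def2-TZVP//B3LYP-D3(BJ)/def2-SVP moves the barrier, counted from the separated molecules, by 0.4 kcal/mol: the two values count as about the same; both barriers are in electronic energy in the gas phase.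

The last single point uses a different functional and a different family of basis set. The step receives a barrier that comes to 20.3 kcal/mol in electronic energy above the separated molecules at ωB97X-D/6-311+G(d,p)//B3LYP-D3(BJ)/def2-SVP in the gas phase. Its two ends are related by a reaction energy that comes to -6.5 kcal/mol in electronic energy between the separate, relaxed molecules of the two sides at ωB97X-D/6-311+G(d,p)//B3LYP-D3(BJ)/def2-SVP in the gas phase. Set against B3LYP-D3(BJ)/def2-SVP, ωB97X-D/6-311+G(d,p)//B3LYP-D3(BJ)/def2-SVP raises the barrier, counted from the separated molecules, by 3.8 kcal/mol; both barriers are in electronic energy in the gas phase.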